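`C/[C:4](c1cccc(C#N)c1)=[S+:9]\[O-:1].N#C[C:2]#[C:5]C#N>>C[C@@:4]1(c2cccc(C#N)c2)[S:9][O:1][C:5](C#N)=[C:2]1C#N`

`C/[C:4](c1c(F)c(F)c(F)c(F)c1F)=[S+:9]\[O-:1].N#C[C:2]#[C:5]C#N>>C[C@@:4]1(c2c(F)c(F)c(F)c(F)c2F)[S:9][O:1][C:5](C#N)=[C:2]1C#N`

Read from left to right, both reactions drawn here are of one class: each is a 1,3-dipolar cycloaddition of a sulfine (a thiocarbonyl oxide) to an alkyne.

In both reactions the alkyne partner is one and the same molecule: C2 and C5 are joined by a triple bond, and each of them carries a cyano group. The sulfine keeps its core in both the 3-cyanophenyl member and the pentafluorophenyl member. There, C4 carries a methyl group and is double-bonded to S9; S9 bears a formal positive charge, and O1, bonded to S9, bears a formal negative charge. Two bonds form in each reaction: C4-C2 and O1-C5. No pair of bonded atoms comes apart. C4-S9 drops to a single bond, and C2-C5, triple in the alkyne, is a double bond in the product.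

The one group that is changed is the aryl ring, and it stands directly on C4, an atom that gains a bond. In the 3-cyanophenyl member this ring carries one cyano group, at a meta position relative to C4. In the pentafluorophenyl member, fluorine occupies all five free positions of the ring. Each product is a neutral five-membered ring of C4, S9, O1, C5 and C2, with sulfur and oxygen as neighbours. C2 and C5 keep their cyano groups, and C4 is a stereocentre bearing the methyl group and the aryl ring.

Every barrier below is an electronic energy at B3LYP-D3(BJ)/def2-SVP; which barrier is the lower is said only for gaps over 1.0 kcal/mol; no structure is optimised anew in the solvent model: the geometries are the gas-phase ones; a barrier means, for both members, the height above the separated molecules.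

In the gas phase, the 3-cyanophenyl member has a barrier of 8.1 kcal/mol and the pentafluorophenyl member one of 8.8 kcal/mol: 0.7 kcal/mol apart, and so too close to call.

The 3-cyanophenyl member comes to a barrier of 7.3 kcal/mol in a conductor-like polarizable continuum model of acetonitrile, the pentafluorophenyl member to one of 9.0 kcal/mol: the two lie 1.7 kcal/mol apart, and the 3-cyanophenyl member has the lower barrier.

Going from the gas phase to the conductor-like model of acetonitrile, the barrier of the 3-cyanophenyl member moves by -0.8 kcal/mol, that of the pentafluorophenyl member by +0.2 kcal/mol: the gap (the pentafluorophenyl member's barrier less the 3-cyanophenyl member's) goes from +0.7 kcal/mol to +1.7 kcal/mol and so moves by 1.0 kcal/mol.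

Over 562 counted pairs, made of 457 reactions of this class, a gap moves by 0.4 kcal/mol in the median where a barrier moves by 3.0 kcal/mol (sizes alone), and by 1.0 kcal/mol or less in eight pairs of ten; 276 of the pairs have a gap that is called in the gas phase: in the conductor-like model of acetonitrile the order is kept in 221 of these, turned round in 1 and too close to call in 54; this pair is among those counted.

If a further pair of this class is in question, the gap in the conductor-like model of acetonitrile is usually found within 1.0 kcal/mol of the gap in the gas phase; against a gap's 0.4 kcal/mol, a barrier's own median move is 3.0 kcal/mol: twice as much or more; these numbers are on the change of medium alone, not on how true the continuum model is.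

This pair's own move of the gap, 1.0 kcal/mol, lies within the 1.0 kcal/mol of eight in ten; in the gas phase the two are too close to call; in the conductor-like model of acetonitrile the 3-cyanophenyl member has the lower barrier.

How often such an estimate holds was counted on some computed cases of the class; for further cases it may hold less often.

Oxidised sulfur needs a larger basis than def2-SVP. Outside that comparison, on the same geometries, the more reliable ωB97M-V/def2-TZVP gives gas-phase barriers of 16.7 kcal/mol for the 3-cyanophenyl member and 18.1 kcal/mol for the pentafluorophenyl member.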